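How high is the barrier for this catalytic step, the one you asked about? Here it is, a pyrrole ketone and an iridium hydride complex: `CC[C:2](c1cc(-c2ccc(Cl)cc2)[nH]c1C)=[O:7].[IrH+:4]<-1<-2<-3<-45(<-[c]6([c]1(C)[c]2(C)[c]4(C)[c-]36C)C)<-[NH:6](C)CC[O:1]5>>CC[C@@H:2](c1cc(-c2ccc(Cl)cc2)[nH]c1C)[OH:7].[Ir+:4]<-1<-2<-3<-45([N:6](C)CC[O:1]5)<-[c]5(C)[c]4([c]3(C)[c-]1(C)[c]25C)C`

In kind, the step is a transfer of two hydrogens, one from iridium and one from nitrogen, to a carbonyl group. By the drawing, C2-H4 and O7-H6 form while Ir4-H4 and N6-H6 break. The structures and energies are those of a neural network potential, OrbMol v2. The ligands of Ir4 at the start include pentamethylcyclopentadienyl and an amino alkoxide. In the amino alkoxide, N6 carries a methyl group and H6, and a chain of methylene groups joins N6 to O1. Ir4 also carries H4. The ketone carbon, C2, bears an ethyl group and a pyrrole ring, and that ring carries a methyl group and a chlorophenyl group. An arrow shows a ligand atom that lends electrons to the metal, and arrows from neighbouring carbons stand for one side-on hold. The charges drawn on the metal and on its ring cancel, and the complex is neutral. At the start and at the end the two drawn molecules form a single complex.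

The forecaster saw the structures, the type of step, the method and a remark on the start, but no number. Its reasoning began at the metal, where a methylated ring and a hard alkoxide oxygen, O1, made the hydride a strong donor. It took the N6-H6 bond to be acidified by coordination and to hold O7 by a hydrogen bond in the starting minimum, and it pictured a concerted outer-sphere transfer with the hydride running ahead of the proton and H6 still mostly on N6 at the saddle point. It judged the ketone a poor acceptor, as the ring nitrogen of the pyrrole pushed density through to O7 as in a vinylogous amide, while the neighbouring methyl group added some crowding and the ethyl group some hindrance. It reasoned that reduction gave up that push of density, which put the barrier above that of a plain aryl ketone, though the hydrogen bond already counted in the start kept it low. The forecaster judged the product metal formally unsaturated, relieved by electrons from N6 and O1, with the new alcohol still hydrogen-bonded to it, and it expected the lost push of density to put the end above the start. It reasoned that an end above the start implied a somewhat late saddle point.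

Now the calculation. OrbMol v2 aims to copy ωB97M-V/def2-TZVPD; a small network taught at that level on similar steps corrected the electronic energies. Zero-point energy is missing from the electronic energies, while a hydrogen moves in this step. Energies are gas-phase electronic energy, measured from the starting minimum. The step faces a barrier of 21.2 kcal/mol. One arrangement and conformer of the partners was followed, and a lower one may exist. The second minimum sits 4.9 kcal/mol above the first. The end complex faces a barrier that comes to 16.3 kcal/mol for the way back. For the barrier the guess came to 11.0 kcal/mol, 10.2 kcal/mol too low. For end minus start the forecast was 5.0 kcal/mol, 0.1 kcal/mol too high.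

On to the geometry, beginning with the hydride. In the starting form Ir4-H4 is 1.60 Å, at the top of the barrier 1.89 Å. The guess for Ir4-H4 at the saddle point, 1.74 Å, turned out 0.15 Å too short. C2-H4 runs from 1.22 Å at the top of the barrier to 1.10 Å in the final form. For C2-H4 at the saddle point the guess came to 1.52 Å, 0.30 Å too long. At the transition state the hydride lies nearer to carbon than to the metal but still bridges both, and the proton is on the move. Next, the proton. In the starting form N6-H6 is 1.02 Å, at the top of the barrier 1.18 Å. No length is given for O7-H6 at the saddle point, where the method is less certain. In the final form O7-H6 stands at 0.98 Å. At the top of the barrier the angle N6-H6-O7 comes to 171°. The frame around these atoms moves as well. At the top of the barrier O7-C2 reads 1.34 Å; it is 1.23 Å in the starting form and 1.42 Å in the final form. Ir4-N6 runs from 2.16 Å in the starting form to 2.10 Å at the top of the barrier and to 1.96 Å in the final form. At the top of the barrier Ir4-O1 reads 2.01 Å; it is 2.06 Å in the starting form and 1.97 Å in the final form. The earlier and later steps of the cycle were left out.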